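In `CC(C)[C@H:3]1[CH2:9][CH:8]=[N:7]1>>CC(C)/[CH:3]=[N:7]/[CH:8]=[CH2:9]`, C9-C3 breaks, and no bond forms between new partners. The step drawn here, read from left to right, is a four-electron ring opening of a 1-azetine. The reactant is a four-membered ring of the atoms C3, C9, C8 and N7, joined by single bonds except for the double bond between C8 and N7. C3 is the one stereocentre of the molecule: it bears an isopropyl group and one hydrogen, and its two ring neighbours are N7 and C9. C9 is a methylene carbon with two hydrogens, set between C3 and C8. C8 bears one hydrogen. N7 bears neither hydrogen nor substituent, and its bonds all lie within the ring. The isopropyl group is the single substituent on the ring. The loss of the one bond opens the ring. The three remaining changes lie between atoms that stay bonded to one another. C9-C8 rises to a double bond. N7-C3 rises to a double bond. C8-N7 drops to a single bond. Each of the four ring atoms takes part in two of these four changes. Every hydrogen stays on its carbon, and the isopropyl group stays on C3. The product is an open-chain imine with a vinyl group on nitrogen: its new double bonds are N7-C3 and C9-C8, C9 now ends the chain as a methylene group, and C3, with its isopropyl group and hydrogen, is an imine carbon and a stereocentre no more. The imine double bond is drawn E. Geometries from B3LYP-D3(BJ)/def2-SVP; on them electronic energies in the gas phase, barriers from the reactant at its lowest located minimum. The barrier of this step: 31.7 kcal/mol at B3LYP-D3(BJ)/def2-SVP; 29.9 kcal/mol at B3LYP-D3(BJ)/def2-TZVP; the move, -1.8 kcal/mol. For that change the class's median is -1.3 kcal/mol over 328 steps computed alike; eight of ten lie between -1.7 kcal/mol and -0.7 kcal/mol; this step lies under the lower end of that span. The barrier at B3LYP-D3(BJ)/def2-SVP with the class's median added came within 0.6 kcal/mol of the barrier at B3LYP-D3(BJ)/def2-TZVP in eight of ten or more of these steps: allow for as much on a next step of the class. For this step the sum is 30.4 kcal/mol and the barrier at B3LYP-D3(BJ)/def2-TZVP 29.9 kcal/mol: 0.5 kcal/mol apart, within the allowance.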